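In the reaction `CC(=O)O[C:3]1=[CH:6][CH2:5][O:7][S@@:4](=O)[CH2:2]1>>CC(=O)O[C:3]([CH:6]=[CH2:5])=[CH2:2].O=[S:4]=[O:7]`, an acetoxy group sits on C3, and C3 stands between two reacting atoms: the methylene carbon C2 and C6, which carries one hydrogen.

As drawn, from left to right, this step is a retro-hetero-Diels-Alder loss of sulfur dioxide from a sultine to a diene.

What does each side hold? On the left stands one molecule, a six-membered ring running from C2 through C3, C6, C5, O7 and S4 back to C2. C3 and C6 share the carbon-carbon double bond of the ring. C5 is a methylene carbon bonded to O7. S4 bears a doubly bonded oxygen outside the ring, beside its single bonds to O7 and C2. On the right stand two molecules: the open-chain diene, with the acetoxy group on C3 and with C2 and C5 as its methylene ends, and sulfur dioxide, made up of S4, O7 and the oxygen from outside the ring.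

Which bonds are gone? C2-S4 breaks and C5-O7 breaks, and the ring opens at these two places.

Which bonds are new? The products hold no bond between atoms that were apart in the sultine. The new double bonds lie between atoms already joined: C2-C3 rises to a double bond, C6-C5 rises to a double bond, and O7-S4 rises to a double bond, while C3-C6 drops to a single bond.

The energies are electronic, in the gas phase; reaction energies are differences between the separate, relaxed molecules of the two sides; both levels are run on one set of geometries, from B3LYP-D3(BJ)/def2-SVP.

The reaction energy of this step is 15.1 kcal/mol at B3LYP-D3(BJ)/def2-SVP, 6.0 kcal/mol at B3LYP-D3(BJ)/def2-TZVP: a shift of -9.1 kcal/mol.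

In this class, with 326 steps counted, shifts run from -11.6 kcal/mol to -10.1 kcal/mol in eight cases of ten, with a median of -10.8 kcal/mol; this step is among those counted and lies over that span.

Given a further step of the class, its reaction energy at B3LYP-D3(BJ)/def2-SVP less 10.8 kcal/mol stands for the one at B3LYP-D3(BJ)/def2-TZVP, usually to within 0.8 kcal/mol, that span's farthest reach from its median; the margin tells how well the one level can stand in for the other in this class, not how accurate either is.

Worked on this step, 15.1 kcal/mol less 10.8 kcal/mol makes 4.3 kcal/mol; the calculation at B3LYP-D3(BJ)/def2-TZVP has 6.0 kcal/mol; the difference, 1.7 kcal/mol, is outside the margin.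

How often such an estimate holds was counted on some computed cases of the class; for further cases it may hold less often.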